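Notes on this step, starting from the substrate `COC(=O)[C:6]1([N+:1](=[O:2])[O-:9])CC[CH2:8]1`. Its carbon ring has four members. C6 carries both the nitro group, through N1, and the methyl ester group. C8, its neighbour in the ring, carries H8. O9 is the nitro oxygen drawn with the negative charge, and O2 is the one drawn double to N1. The whole step as drawn: `COC(=O)[C:6]1([N+:1](=[O:2])[O-:9])CC[CH2:8]1>>COC(=O)[C:6]1=[CH:8]CC1.[N:1](=[O:2])[OH:9]`

The step drawn here, read from left to right, is a five-centre loss of nitrous acid from a nitroalkane.

What has to change: H8-O9 forms, H8-C8 breaks, C6-N1 breaks, and C8-C6 gains double-bond character. H8 has to travel from C8 to O9 while N1 leaves C6. What does the drawing leave open? How stretched are these bonds at the saddle point, how far has each come, does the path have separate stages, where does charge move, and how high is the climb?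

Geometry comes next. The starting structure has H8-C8 measuring 1.10 Å at the reactant end of the path and C6-N1 measuring 1.52 Å. The optimised transition state has lengths of 1.28 Å for H8-O9 and 1.35 Å for H8-C8 and 2.28 Å for C6-N1 at the transition state.

How far has each bond come? A convention for these notes: the charges are IAO charges and the bond orders are of Wiberg's kind, in the IAO basis, at B3LYP-D3(BJ)/def2-SVP. H8-O9 has made 51% of its change in bond order at the transition state; H8-C8 has made 57% of its change in bond order; C6-N1 has made 77% of its change in bond order. On average the three forming and breaking bonds stand at 62% of their change in bond order, and the transition state is late. As for stages, the path runs in one stage.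

Which bonds stretch in the motion across the saddle point? The calculation has a single imaginary frequency of 1374i cm-1. Of the stretching of the three forming and breaking bonds in the imaginary mode, H8-C8 makes up 50%, and of the stretching of the three forming and breaking bonds in the imaginary mode, C6-N1 makes up 0%.

Where does charge move? The travelling hydrogen carries 0.14 e on H8 at the reactant end of the path and 0.28 e on H8 at the transition state. The nitrogen carries 0.56 e on N1 at the reactant end of the path and 0.29 e on N1 at the transition state.

Energies last: unless something else is named, barriers are counted from the minimum at the reactant end of the path and given in enthalpy, in the gas phase, at ωB97M-V/def2-TZVP//B3LYP-D3(BJ)/def2-SVP. The climb comes out as a barrier of 45.5 kcal/mol above the minimum at the reactant end of the path, in enthalpy at ωB97M-V/def2-TZVP//B3LYP-D3(BJ)/def2-SVP in the gas phase. The step closes with a 15.0 kcal/mol reaction energy between the minima at the two ends of the path, in enthalpy at ωB97M-V/def2-TZVP//B3LYP-D3(BJ)/def2-SVP in the gas phase.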